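Let us begin with what the forecaster has in front of it: the drawn structures, the bonds that change, the level, the medium and the questions to answer. It has no number from the calculation, no energy and no distance. We put the step on the board as drawn: `COC(=O)[C@:4]12[C@](C)(F)C[C@H:3]([CH:5]=[CH:2]1)[O:7][C:9]2=O>>COC(=O)[C:4]1=[CH:2][CH:5]=[CH:3]C[C@@]1(C)F.O=[C:9]=[O:7]`

The step drawn here, read from left to right, is a retro-Diels-Alder loss of carbon dioxide from the bicyclic adduct of a 2-pyrone and an alkene.

What can we read off the drawing? C4 carries the ester group and is joined to C9, the carbonyl carbon of the lactone bridge. C3 carries O7, and O7 is joined to C9, so the bridge from C4 to C3 runs through two atoms. The ring neighbour of C4 bears the methyl group and the fluorine. C4-C9 breaks and C3-O7 breaks, and the bridge leaves as carbon dioxide. O7-C9 rises to a double bond in that molecule. In the six-membered ring, C4-C2 rises to a double bond, C5-C3 rises to a double bond, and C2-C5 drops to a single bond. What stays behind is a cyclohexadiene with the ester group, the methyl group and the fluorine in place.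

Now the forecast. The forecaster reasoned that a stable gas would leave and that conjugation would build. It argued that extrusions of this type would still need heating, and it guessed a barrier to match. The forecaster reasoned that the two breaking bonds would differ. It expected positive character on C3 to spread over the allylic system, and it expected negative character to settle on O7. That should let C3-O7 run ahead and be the longer of the two. The forecaster thought C4-C9 would lag, with some help from the ester group on C4. Both bonds should still be broken to a like degree, and that should place the saddle point centrally. The forecaster guessed a distance for each bond on these lines.

We turn to the calculation and fix our convention on the board: unless something else is named, an energy here is a free energy (low modes after Grimme, 1 M) at ωB97M-V/def2-TZVP on geometries from B3LYP-D3(BJ)/def2-SVP in the gas phase, and a barrier is counted from the minimum at the reactant end of the path.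

For the whole step the calculation gives a 31.6 kcal/mol barrier in free energy (low modes after Grimme, 1 M) above the minimum at the reactant end of the path at ωB97M-V/def2-TZVP//B3LYP-D3(BJ)/def2-SVP in the gas phase. The blind forecast of 30.0 kcal/mol for the barrier in free energy (low modes after Grimme, 1 M) above the minimum at the reactant end of the path at ωB97M-V/def2-TZVP//B3LYP-D3(BJ)/def2-SVP in the gas phase was 1.6 kcal/mol too low, which counts as a hit. The products then come with a reaction energy in free energy (low modes after Grimme, 1 M) between the minima at the two ends of the path at ωB97M-V/def2-TZVP//B3LYP-D3(BJ)/def2-SVP in the gas phase that comes to -15.4 kcal/mol.

We go to the saddle point itself, which carries a single imaginary frequency of 523i cm-1. In that mode C4-C9 makes up 60% of the stretching of the two breaking bonds in the imaginary mode, and C3-O7 makes up 40% of the stretching of the two breaking bonds in the imaginary mode.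

Take the carbon-carbon bond next. The optimised path has C4-C9 measuring 1.55 Å at the reactant end of the path and C4-C9 measuring 1.83 Å at the transition state. The forecast of 2.10 Å for C4-C9 was 0.27 Å too long.

The carbon-oxygen bond is our next question. Along the same path we find C3-O7 measuring 1.46 Å at the reactant end of the path and C3-O7 measuring 2.14 Å at the transition state. The forecast of 2.20 Å for C3-O7 was 0.06 Å too long, which counts as a hit.

Now a yardstick for the bonds: by bond order is meant the Wiberg bond order in the IAO basis, by charge the IAO charge, at B3LYP-D3(BJ)/def2-SVP.

In the ring the saddle point has a C4-C2 bond order of 1.21 at the transition state, a C5-C3 bond order of 1.39 and a C2-C5 bond order of 1.50. The departing bridge has an O7-C9 bond order of 1.52. For the two breaking bonds, the bond order of C3-O7 at the transition state, 0.28, is smaller than that of C4-C9, 0.56. Along the path the bonds change in one stage, and along the path C3-O7 changes before C4-C9.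

How far has each breaking bond come? C4-C9 has covered 39% of the way to its product bond order at the transition state, and C3-O7 has covered 68% of the way to its product bond order. The two bonds are thus broken more unequally than the forecaster guessed. On average the two breaking bonds stand at 53% of their change in bond order. As for the look of the saddle point, the blind forecast that the transition state would be central holds: the saddle point is central.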